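Student: How high is the barrier of this step, and what margin do I keep on a further step of its class?

Tutor: Start with the drawing, `C/[N+:4]([CH2-:3])=[CH:2]/C#N.CC[C:8]#[CH:9]>>CC[C:8]1=[CH:9][C@H:2](C#N)[N:4](C)[CH2:3]1`, and with what sits at the reacting atoms. As drawn, from left to right, this step is a 1,3-dipolar cycloaddition of an azomethine ylide to an alkyne. The ylide is a chain of three atoms, C2, N4 and C3. N4 stands in the middle, carries the positive formal charge and a methyl group, and is drawn with a double bond to C2. C2 bears one hydrogen and a cyano group. C3 is a methylene end with the negative formal charge. The alkyne has its triple bond between C8 and C9: C8 carries an ethyl group, and C9 is the terminal carbon with one hydrogen. Two bonds form. C2-C9 forms between the cyano-bearing carbon and the terminal alkyne carbon, and C3-C8 forms between the methylene end and the ethyl-bearing carbon. The triple bond C9-C8 drops to a double bond. The double bond drawn at N4 becomes a single bond, and both formal charges are gone. What is new in the product is a five-membered ring holding one nitrogen. C2 is now a stereocentre bearing the cyano group, a hydrogen, N4 and C9, and C8 bears the ethyl group, C3 and C9.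

Measured from the separated molecules, the two barriers share one level, B3LYP-D3(BJ)/def2-SVP, which also gave geometries and harmonic frequencies; each gas counts as ideal, 1 atm, 298.15 K; in this class two molecules meet at the saddle point. Zero-point energy, thermal enthalpy and entropy all change on the way up; the first two changes, and minus the temperature times the third, make the electronic barrier a free energy of activation. This step's barrier is 2.5 kcal/mol in electronic energy and 16.5 kcal/mol in free energy: a correction of +14.0 kcal/mol. Taken alone the entropy term amounts to +13.4 kcal/mol; joining two freely moving molecules into one unit at the saddle point trades translation and rotation for vibration. Among 56 steps of this class the correction runs from +12.0 kcal/mol to +14.0 kcal/mol in four cases of five, with +12.9 kcal/mol as its median; the step told here lies at the upper end of that range. Adding 12.9 kcal/mol to the electronic barrier of each of these steps gave the one in free energy to within 1.1 kcal/mol in at least four cases in five: the margin to keep. 2.5 kcal/mol plus 12.9 kcal/mol makes 15.4 kcal/mol; computed: 16.5 kcal/mol; the gap, 1.1 kcal/mol, lies inside the margin.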